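`CC(C)(C)/[CH:1]=[CH:9]/[CH2:6][N:7]=[N+:4]=[N-:5]>>CC(C)(C)[C@@H:1]([CH:9]=[CH2:6])[N:5]=[N+:4]=[N-:7]`

`COc1ccc(/[CH:1]=[CH:9]/[CH2:6][N:7]=[N+:4]=[N-:5])cc1>>COc1ccc([C@H:1]([CH:9]=[CH2:6])[N:5]=[N+:4]=[N-:7])cc1`

The two reactions drawn here belong to one class: read from left to right, each is a [3,3]-sigmatropic shift of an allylic azide (Winstein rearrangement).

Both the tert-butyl member and the 4-methoxyphenyl member carry the same reacting chain, which runs C1, C9, C6, N7, N4, N5. C1 and C9 are the two carbons of the alkene, C6 is a methylene carbon, and the azide group hangs from C6 through N7, with N4 in the middle and N5 at the free end. Each starting molecule is an allylic azide with one substituent on the alkene carbon away from the azide. In both reactions one new bond forms and one breaks: N5-C1 forms, and N7-C6 breaks. The alkene shifts along the chain: C9-C1 drops to a single bond and C6-C9 rises to a double bond. The one group that changes sits on C1, an atom that gains a bond. It is a tert-butyl group in the tert-butyl member and a 4-methoxyphenyl group in the 4-methoxyphenyl member, joined through a ring carbon, with the methoxy group on the ring position opposite that link. Each product has the azide group on C1, now bound through N5, with N7 at the free end. C1 also carries the substituent, a hydrogen and a vinyl group made of C9 and C6.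

Either member's barrier starts from the reactant at its lowest located minimum; the kind of energy and the level stay the same throughout: electronic energy, at B3LYP-D3(BJ)/def2-SVP; the energies in both media rest on the geometries optimised in the gas phase; no lower barrier is named where the two lie within 1.0 kcal/mol.

In the gas phase, the tert-butyl member has a barrier of 23.5 kcal/mol and the 4-methoxyphenyl member one of 24.6 kcal/mol: the tert-butyl member has the lower barrier, by 1.1 kcal/mol.

In a conductor-like polarizable continuum model of toluene the barrier is 22.8 kcal/mol for the tert-butyl member and 23.0 kcal/mol for the 4-methoxyphenyl member; the gap, 0.2 kcal/mol, is too close to call.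

From the gas phase to the conductor-like model of toluene the tert-butyl member's barrier moves by -0.7 kcal/mol and the 4-methoxyphenyl member's by -1.6 kcal/mol; the 4-methoxyphenyl member's barrier less the tert-butyl member's makes a gap of +1.1 kcal/mol before the change and of +0.2 kcal/mol after, a move of 0.9 kcal/mol.

With 106 pairs of 82 reactions of this class counted, barriers move by 0.8 kcal/mol in the median, gaps by 0.7 kcal/mol, each taken without its sign; in eight of ten pairs the gap moves by 1.0 kcal/mol at most; counted over the 92 pairs whose gap is called in the gas phase: the same order in the conductor-like model of toluene in 91, the other order in none, too close to call in 1; this pair is among those counted.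

Turning to a further pair of the class, the gap in the gas phase carries over to the conductor-like model of toluene as it is, within 1.0 kcal/mol in eight cases of ten; against a gap's 0.7 kcal/mol, a barrier's own median move is 0.8 kcal/mol: more, but not twice as much; these numbers are on the change of medium alone, not on how true the continuum model is.

For this pair the gap's move is 0.9 kcal/mol: within the 1.0 kcal/mol that covers eight cases of ten; and the order that is called in the gas phase cannot be called in the conductor-like model of toluene.

How often such an estimate holds was counted on some computed cases of the class; for further cases it may hold less often.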